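Student: What can I read off this step, and what can I carry from it to a further step?

Tutor: Start with the groups on and next to the reacting atoms in `C[C:7](=[O:4])[C:6](C(F)F)=[C:1]=[O:10].CO[C:2]#[CH:5]>>CO[c:2]1[o:4][c:7](C)[c:6](C(F)F)[c:1](=[O:10])[cH:5]1`.

The step drawn here, read from left to right, is a [4+2] cycloaddition of an alpha-oxoketene with an alkyne to a 4H-pyran-4-one.

One molecule, `C[C:7](=[O:4])[C:6](C(F)F)=[C:1]=[O:10]`, is the alpha-oxoketene. Its ketene carbon C1 is double-bonded to C6 and to O10, and C6 carries the difluoromethyl group. C7, the neighbour of C6, is the ketone carbon, with a methyl group and the carbonyl oxygen O4. The other molecule, `CO[C:2]#[CH:5]`, is the alkyne: C2 carries the methoxy group, C5 carries a hydrogen, and a triple bond joins the two. The product, `CO[c:2]1[o:4][c:7](C)[c:6](C(F)F)[c:1](=[O:10])[cH:5]1`, is a single molecule with a ring of six atoms, five of them carbon and one oxygen.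

Two bonds form. O4-C2 joins the carbonyl oxygen to the alkyne carbon with the methoxy group, and C1-C5 joins the ketene carbon to the alkyne carbon with the hydrogen. C2 now bears two oxygen atoms, O4 in the ring and the methoxy oxygen. No bond is gone outright; the other drawn changes are changes of order. O4-C7 drops to a single bond, and C6-C1 drops to a single bond. C7-C6 rises to a double bond. C2-C5 is triple on the left and double in the drawn product.

Energies, geometries and harmonic frequencies alike come from B3LYP-D3(BJ)/def2-SVP, gas phase; in this class two molecules become one; each reaction energy is the difference between the separate, relaxed molecules of the two sides: what the product side has, less what the reactant side has; 298.15 K, every species an ideal gas at 1 atm. A correction of +22.0 kcal/mol leads from this step's reaction energy of -78.8 kcal/mol in electronic energy to -56.8 kcal/mol in free energy. +18.1 kcal/mol is the entropy term by itself: two freely moving molecules have become one, which trades translation and rotation for vibration; beside the entropy term stands +3.9 kcal/mol of zero-point energy and thermal enthalpy. Leaving the class aside and counting all 22,021 computed steps in which two molecules become one, none larger than 28 non-hydrogen atoms, the median correction is +18.1 kcal/mol, four in five from +16.1 kcal/mol to +19.7 kcal/mol; for a step whose class is not counted, that gives: electronic reaction energy plus 18.1 kcal/mol, margin 2.0 kcal/mol. That count is mostly of cycloadditions, though, and a whole class of any kind can lie outside its margin, often at about 15 kcal/mol. In this one class 277 steps are counted: median correction +18.8 kcal/mol, four fifths of them between +17.5 kcal/mol and +20.1 kcal/mol; the step told here stands over that range. To estimate the reaction energy in free energy of a further step of this class, add 18.8 kcal/mol to its electronic reaction energy and allow 1.3 kcal/mol (how far that range reaches from its median); the two margins come from how far the corrections scatter; the error of the level itself is in neither. The coarser rule, worked on this step, gives -60.7 kcal/mol where the calculation has -56.8 kcal/mol: 3.9 kcal/mol apart, outside the coarser rule's margin of 2.0 kcal/mol. The class's rule on this step: -78.8 kcal/mol plus 18.8 kcal/mol gives -60.0 kcal/mol, 3.2 kcal/mol from the computed -56.8 kcal/mol, outside the class's margin of 1.3 kcal/mol; the nearer estimate is the class's.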